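The forecaster's first thought on seeing the structures would be a six-atom shift of an allyl group from sulfur to carbon. I start where it started, with the drawing alone. The reactant is `c1coc([C:9]([S:2][CH2:7][CH:5]=[CH2:1])=[CH2:3])c1`. A furan ring sits on C9. C9 carries a double bond to the methylene C3 and a single bond to S2. S2 is bonded to C7, and C7 goes on to C5 and then to the terminal methylene C1. The product is `c1coc([C:9](=[S:2])[CH2:3][CH2:1][CH:5]=[CH2:7])c1`.

I list what must happen. C3-C1 forms. S2-C7 breaks. C9-S2 rises to a double bond. C3-C9 drops to a single bond. C7-C5 rises to a double bond. C5-C1 drops to a single bond. I count the atoms involved: S2, C7, C5, C1, C3, C9. That makes six, so a ring can close through space. At the transition state the reacting atoms form a ring of six atoms, in a chair shape.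

Now the forecast, before any number. The forecaster reasoned that bonds to sulfur are long and weak next to those of oxygen, so that the breaking bond should be easy to stretch. It reasoned that the large, polarizable sulfur atom would tolerate partial charge at the saddle point. The forecaster concluded that the barrier should therefore lie under that of the oxygen analogue. The forecaster thought the furyl group would stabilise both ends about equally, and that it would help the transition state somewhat. The forecaster judged that the unsubstituted allyl part would add no bias of its own. For the geometry, both partial bonds were expected to be long. The forecaster pictured bond making and bond breaking as balanced, so it expected a transition state that is central.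

I move to the calculation. Geometry comes before energy. I take the new carbon-carbon contact. The optimised saddle point has C3-C1 at 2.11 Å at the transition state, and the finished bond appears as C3-C1 at 1.55 Å at the product end of the path. On this distance, the blind forecast of 2.35 Å for C3-C1 at the transition state came out 0.24 Å too long.

Next the bond to sulfur. I want its starting value too. The path begins with S2-C7 at 1.86 Å at the reactant end of the path, and the saddle point shows S2-C7 at 2.27 Å at the transition state. The forecast of 2.40 Å for S2-C7 came out 0.13 Å too long, which counts as a hit.

Lengths of bonds to different elements are awkward to set side by side. I switch to bond orders. A word on terms: by bond order is meant the Wiberg bond order in the IAO basis, by charge the IAO charge, at B3LYP-D3(BJ)/def2-SVP. The two partial bonds come out as a C3-C1 bond order of 0.44 at the transition state and an S2-C7 bond order of 0.51. The four bonds around the ring come next. On the sulfur side I find a C9-S2 bond order of 1.30 and a C3-C9 bond order of 1.42. On the allyl side I find a C7-C5 bond order of 1.41 and a C5-C1 bond order of 1.45.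

How far along is each partial bond? For the forming one, C3-C1 stands at 45% of its change in bond order. For the breaking one, S2-C7 stands at 46% of its change in bond order. I note that at the transition state, S2-C7 and C3-C1 are about equally far along, and that the path has a single stage. Where the saddle point lies on the path is then settled: the blind forecast that the transition state would be central holds: this is a central transition state.

I check sulfur for charge. The calculation has S2 with a charge of 0.10 e at the reactant end of the path and S2 with a charge of -0.03 e at the transition state.

Only the energies are left. I fix the convention once: energies are given in enthalpy at ωB97M-V/def2-TZVP//B3LYP-D3(BJ)/def2-SVP in the gas phase, unless something else is named, and a barrier is counted from the reactant at its lowest located minimum. I take the two ends of the reaction. Between them lies a -4.6 kcal/mol reaction energy in enthalpy between the separate, relaxed molecules of the two sides at ωB97M-V/def2-TZVP//B3LYP-D3(BJ)/def2-SVP in the gas phase. Then the climb itself. The chair saddle point gives a barrier in enthalpy above the reactant at its lowest located minimum at ωB97M-V/def2-TZVP//B3LYP-D3(BJ)/def2-SVP in the gas phase that comes to 22.4 kcal/mol. Against that value, the blind forecast of 27.0 kcal/mol for the barrier in enthalpy above the reactant at its lowest located minimum at ωB97M-V/def2-TZVP//B3LYP-D3(BJ)/def2-SVP in the gas phase came out 4.6 kcal/mol too high.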